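`CO[C:11]1=[C:1](C)[C@H:10]2[C:5](=O)[O:7][C@@H:3]1[CH:9]=[C:2]2C(F)(F)F>>O=[C:5]=[O:7].CO[c:11]1[cH:3][cH:9][c:2](C(F)(F)F)[cH:10][c:1]1C`

`CO[C:2]1=[CH:9][C@@H:3]2[O:7][C:5](=O)[C@H:10]1[C:1](C)=[C:11]2OC>>CO[c:2]1[cH:9][cH:3][c:11](OC)[c:1](C)[cH:10]1.O=[C:5]=[O:7]`

Read from left to right, both reactions drawn here are of one class: each is a retro-Diels-Alder loss of carbon dioxide from the bicyclic adduct of a 2-pyrone and an alkyne.

Both the trifluoromethyl member and the methoxy member are built on the same skeleton. A ring of six carbons is spanned by a two-atom ester bridge. That bridge runs from C10 through the carbonyl carbon C5 and the ring oxygen O7 to C3, which makes C10 and C3 the bridgeheads, each with one hydrogen. Between the bridgeheads run two carbon links, one holding the C1-C11 double bond and the other the C2-C9 double bond. In both members, C11 carries a methoxy group and C1 a methyl group.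

The bond changes are the same in the two reactions. Two bonds break, C10-C5 and C3-O7, and the bridge leaves as carbon dioxide, with C5 and O7 still joined. No new bond links atoms that were apart. The carbon ring left behind is a benzene ring.

One group is changed, the one on C2: a trifluoromethyl group in the trifluoromethyl member, a methoxy group in the methoxy member. Neither breaking bond ends at C2. It is bonded directly to C10, so the changed group sits on an atom next to a bridgehead that loses a bond.

The trifluoromethyl member gives carbon dioxide and a benzene ring with methoxy on C11, methyl on C1 and trifluoromethyl on C2. The methoxy member gives carbon dioxide and a benzene ring with methoxy on C11 and on C2 and methyl on C1.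

For either member a barrier is the height above the reactant at its lowest located minimum; gaps of 1.0 kcal/mol or less are left uncalled; the kind of energy and the level stay the same throughout: electronic energy, at B3LYP-D3(BJ)/def2-SVP; each structure is the one optimised in the gas phase, with the solvent model added by a single-point calculation. For the trifluoromethyl member the barrier in the gas phase is 15.7 kcal/mol, for the methoxy member it is 13.5 kcal/mol; the gap is 2.2 kcal/mol, and the lower barrier is the methoxy member's. In a conductor-like polarizable continuum model of acetonitrile the barrier is 14.0 kcal/mol for the trifluoromethyl member and 10.5 kcal/mol for the methoxy member: the methoxy member has the lower barrier, by 3.5 kcal/mol. Set against the gas phase, the conductor-like model of acetonitrile moves the trifluoromethyl member's barrier by -1.7 kcal/mol and the methoxy member's by -3.0 kcal/mol: the gap (the methoxy member's barrier less the trifluoromethyl member's) goes from -2.2 kcal/mol to -3.5 kcal/mol and so moves by 1.3 kcal/mol. Over 329 counted pairs, made of 247 reactions of this class, barriers move by 1.0 kcal/mol in the median, gaps by 0.4 kcal/mol, each taken without its sign; in eight of ten pairs the gap moves by 0.7 kcal/mol at most; taken over the 129 pairs whose gap is called in the gas phase: the same order in the conductor-like model of acetonitrile in 109, the other order in none, too close to call in 20; this pair is one of those counted. For a further pair of this class, carry the gap over from the gas phase to the conductor-like model of acetonitrile unchanged and allow 0.7 kcal/mol, which covers eight cases of ten; a barrier by itself moves by 1.0 kcal/mol in the median, at least twice as far as a gap (0.4 kcal/mol); these numbers leave aside how near the continuum model comes to the truth. With 1.3 kcal/mol, the move of this pair's gap lies beyond the allowance of 0.7 kcal/mol; the pair's order holds: the methoxy member has the lower barrier in the gas phase and in the conductor-like model of acetonitrile.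

How often such an estimate holds was counted on some computed cases of the class; for further cases it may hold less often.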